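`C[C:4](=[O:7])[O:3][C:2]1([CH3:8])CCCC1`

Notes to self on this step: C2 sits in a five-membered carbon ring and carries two groups outside it, the ester oxygen O3 and the methyl carbon C8. Next to O3 stands C4, the carbonyl carbon of an acetate group, with O7 as its carbonyl oxygen and a methyl group of its own. The step as drawn: `C[C:4](=[O:7])[O:3][C:2]1([CH3:8])CCCC1>>C[C:4]([OH:7])=[O:3].C1CC[C:2](=[CH2:8])C1`.

As drawn, from left to right, this step is an ester pyrolysis (syn elimination of an acid from a carboxylic or carbonic ester).

The left side is one molecule, the ester `C[C:4](=[O:7])[O:3][C:2]1([CH3:8])CCCC1`. The right side is two molecules: acetic acid, `C[C:4](=[O:3])[OH:7]`, and methylenecyclopentane, `[CH2:8]=[C:2]1CCCC1`. The new bond on the product side is O7-H8: H8 passes from C8 to O7. C8-H8 is lost, and C2-O3 breaks, which separates the acetate part from the ring. C8-C2 rises to a double bond, and that double bond stands on the ring carbon C2. O3-C4 rises to a double bond and C4-O7 drops to a single bond, so O3 ends up as the carbonyl oxygen of the acid and O7 as its hydroxyl oxygen. C2 carries no hydrogen as drawn. Its two ring neighbours are methylene carbons, and H8 comes from the methyl group. At the transition state the reacting atoms form a ring of six atoms.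

Both levels are run on one set of geometries, from B3LYP-D3(BJ)/def2-SVP; electronic energies in the gas phase are used throughout; a reaction energy is the difference between the separate, relaxed molecules of the two sides.

At B3LYP-D3(BJ)/def2-SVP this step's reaction energy is 21.5 kcal/mol; at B3LYP-D3(BJ)/def2-TZVP it is 15.7 kcal/mol: a shift of -5.8 kcal/mol.

Within the class, over 220 counted steps, the shift has its median at -5.3 kcal/mol; -6.3 kcal/mol to -4.7 kcal/mol holds eight of ten; among those counted, this step lies inside that span.

With a further step of this class in hand, take 5.3 kcal/mol off the value at B3LYP-D3(BJ)/def2-SVP, and the result estimates that step's reaction energy at B3LYP-D3(BJ)/def2-TZVP, with a margin of 1.0 kcal/mol, that span's farthest reach from its median; the margin tells how well the one level can stand in for the other in this class, not how accurate either is.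

Worked on this step, 21.5 kcal/mol less 5.3 kcal/mol makes 16.2 kcal/mol; the value computed at B3LYP-D3(BJ)/def2-TZVP is 15.7 kcal/mol; the two values lie 0.5 kcal/mol apart, inside the margin.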